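Which groups sit on the atoms that react? The starting molecule is `C[C:1]1([C:8](=O)C(F)(F)F)[CH:5]=[CH:3][CH:9]=[CH:7]1`. Its ring has five carbons, four of them in two double bonds and one saturated. That saturated carbon is C1, and it carries two groups: a methyl group and a trifluoroacetyl group, which is joined to the ring through its carbonyl carbon C8. The ring neighbours of C1 are C5 and C7, and each of them bears one hydrogen. C5 is double-bonded to C3, C7 is double-bonded to C9, and a single bond joins C3 to C9.

Where do these groups stand in the product? The reaction is `C[C@:1]1([C:8](=O)C(F)(F)F)[CH:5]=[CH:3][CH:9]=[CH:7]1>>C[C:1]1=[CH:7][CH:9]=[CH:3][C@@H:5]1[C:8](=O)C(F)(F)F`. The methyl group stays on C1. The trifluoroacetyl group now stands on C5, the neighbouring ring carbon, and C5 keeps its hydrogen, so C5 is the saturated carbon of the product `C[C:1]1=[CH:7][CH:9]=[CH:3][C@@H:5]1[C:8](=O)C(F)(F)F`. C1 has become a member of a double bond and carries the methyl group alone.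

Which bonds have to change for that? The C8-C5 bond forms and the C8-C1 bond breaks. In the ring, C1-C7 rises to a double bond and C3-C9 rises to a double bond. C5-C3 drops to a single bond and C9-C7 drops to a single bond. The carbonyl group on C8 and its trifluoromethyl group stand outside this list, and so does the methyl group on C1. These six changes belong to the same step, so a single saddle point separates the two ring structures.

How high is that saddle point?

Energies are electronic, at B3LYP-D3(BJ)/def2-SVP; the barrier is counted from the minimum at the reactant end of the path; each number in a solvent rests on single points at the gas-phase geometries and is set against the gas phase; 0.5 kcal/mol or less counts as about the same. The calculation finds a barrier of 21.4 kcal/mol in the gas phase for the passage of C8 from C1 to C5. Acetonitrile lowers the barrier by 0.2 kcal/mol in the conductor-like model and lowers it by 0.2 kcal/mol in SMD: both count as about the same as in the gas phase. Toluene leaves the barrier unchanged to the tenth of a kcal/mol in the conductor-like model and lowers it by 0.3 kcal/mol in SMD: both count as about the same as in the gas phase. Acetonitrile and toluene leave the barrier about where the other does, 0.2 kcal/mol apart, both in the conductor-like model.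

The charges are IAO charges. The labelled atoms are the five ring carbons C1, C3, C5, C7 and C9 and the carbonyl carbon C8, and at them C8-C5 forms, C8-C1 breaks, C1-C7 and C3-C9 rise to double bonds, and C5-C3 and C9-C7 drop to single bonds. At the transition state the labelled atoms bear about as much charge, signs aside, as at the reactant end of the path. In every 100 steps computed alike whose labelled atoms bear about as much charge, signs aside, at the transition state, acetonitrile in the conductor-like model lowers the barrier in 46, raises it in 18 and leaves it about the same in 36: this step belongs to the 36 with about the same barrier; in SMD acetonitrile leaves this step's barrier about the same.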